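Which bonds have to break in `CC1(C)[C@@H](C#N)[C@@H:8]2[C:9](=O)[O:6][C@H:1]1[CH:3]=[CH:7]2>>O=[C:9]=[O:6].CC1(C)[C@@H](C#N)[CH:8]=[CH:7][CH:3]=[CH:1]1`? Two of them, C8-C9 and C1-O6, and you find both on the bridge that carries the carbonyl group. As drawn, from left to right, this step is a retro-Diels-Alder loss of carbon dioxide from the bicyclic adduct of a 2-pyrone and an alkene.

Take the reactant apart with me. C1 and C8 are its two bridgehead carbons, and three bridges of two atoms each run between them, so you can count three six-membered rings in the cage. What are the bridges? One is O6 and C9: O6 is the ring oxygen of an ester link and is bonded to C1, while C9 is the carbonyl carbon, bonded to C8 and carrying a second oxygen as its carbonyl oxygen. Another is C3 and C7, joined by the one carbon-carbon double bond of the reactant, with C3 on C1 and C7 on C8. The third bridge stands apart from the bond changes: a quaternary carbon with two methyl groups, bonded to C1, and a carbon with one hydrogen and the cyano group, bonded to C8.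

What sits on the reacting atoms? C1, C3, C7 and C8 each carry one hydrogen, and the methyl groups and the cyano group sit one atom away from the bridgeheads.

And the other bonds on the list? C8-C7 rises to a double bond. C3-C1 rises to a double bond. C7-C3 drops to a single bond. O6-C9 rises to a double bond.

C9 now bears two double bonds to oxygen and leaves as carbon dioxide. The six-membered carbon ring that remains holds a new run of four alkene carbons, from C8 through to C1, each with its one hydrogen.

Counted from the reactant at its lowest located minimum; in this class one molecule passes through the saddle point; all at B3LYP-D3(BJ)/def2-SVP in the gas phase, the geometries and harmonic frequencies too. Added here is the change in zero-point energy, the energy that a molecule's vibrations keep even at absolute zero. This reaction's barrier: 33.6 kcal/mol in electronic energy, 31.0 kcal/mol with zero-point energy; the correction is -2.6 kcal/mol. In the 59 reactions counted for this class the median correction is -2.7 kcal/mol, four in five from -2.8 kcal/mol to -2.5 kcal/mol. Among these reactions a correction of -2.7 kcal/mol brought the electronic barrier to the one with zero-point energy, within a margin of 0.2 kcal/mol, in at least four cases in five. For this reaction the median correction gives 30.9 kcal/mol, the computed barrier 31.0 kcal/mol: a gap of 0.1 kcal/mol, inside the margin.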